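For the step `C[c:1]1[n:6][n:3][n:5](-c2ccccc2C=O)[n:7]1>>C[C:1]#[N+:7][N-:5]c1ccccc1C=O.[N:6]#[N:3]`, which bonds change, how high is the barrier, and in what sequence do the ring bonds go?

The ring of the reactant is five-membered and holds four nitrogens and one carbon. C1 carries a methyl group. N5 carries an aryl ring with a formyl group in the ortho position. N7 stands between C1 and N5, and N6 and N3 lie side by side on the other arc of the ring. C1-N6 and N5-N3 are the bonds that break. The pair N6 and N3 leaves as `N#N`, and C1, N7 and N5 remain in `CC#[N+][N-]c1ccccc1C=O`. As drawn, from left to right, this step is a loss of dinitrogen from a 2,5-disubstituted tetrazole to a nitrile imine.

The forecaster reasoned that N6 and N3 would become a good leaving group only once their triple bond was largely formed. It expected a late transition state on that account. The forecaster guessed a figure for the barrier as well. The forecaster reasoned that the ortho formyl group would withdraw electrons and stabilise negative charge building up on N5. It argued that a nitrogen-nitrogen single bond in the ring should be weaker than the carbon-nitrogen bond at C1. The methyl group on C1 should do little to loosen C1-N6. N5-N3 should therefore lengthen first, and C1-N6 should then follow. The forecaster expected a single passage over one transition state with no intermediate plateau, so that the path would run in one stage.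

In what follows, energies are given in electronic energy at B3LYP-D3(BJ)/def2-SVP in the gas phase, unless something else is named, and a barrier is counted from the minimum at the reactant end of the path. Bond orders are Wiberg bond orders in the IAO basis.

The bonds to watch are C1-N6 and N5-N3. At 2% of the stretch of the path in which the bonds change the electronic energy at B3LYP-D3(BJ)/def2-SVP in the gas phase is 8.9 kcal/mol above the minimum at the reactant end of the path, with C1-N6 at 1.37 Å (bond order 1.27), N5-N3 at 1.44 Å (1.14).

Where does the transition state lie? The transition state comes at 62% of the stretch of the path in which the bonds change. On its position, the blind forecast that the transition state would be late holds: judged by how far the bond changes have come, the transition state is late.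

The saddle point carries a barrier of 34.6 kcal/mol in electronic energy above the minimum at the reactant end of the path at B3LYP-D3(BJ)/def2-SVP in the gas phase. Beside it stands a barrier of 43.8 kcal/mol in electronic energy above the minimum at the reactant end of the path at ωB97M-V/def2-TZVP//B3LYP-D3(BJ)/def2-SVP in the gas phase. The blind forecast of 40.0 kcal/mol for the barrier in electronic energy above the minimum at the reactant end of the path at B3LYP-D3(BJ)/def2-SVP in the gas phase came out 5.4 kcal/mol too high.

Do the two ring bonds change together or one after the other? The blind forecast that N5-N3 would change before C1-N6 along the path holds: along the path C1-N6 lags behind N5-N3. N5-N3 is half changed at 32% of the stretch of the path in which the bonds change, and C1-N6 is half changed at 57% of that stretch. The blind forecast that the path would run in one stage holds: along the path the bonds change in one stage.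

Back to C1-N6 and N5-N3. At 99% of the stretch of the path in which the bonds change the electronic energy at B3LYP-D3(BJ)/def2-SVP in the gas phase is 21.3 kcal/mol above the minimum at the reactant end of the path, with C1-N6 at 2.38 Å (bond order 0.07), N5-N3 at 2.47 Å (0.07). The point at 99% of that stretch is not the path's end: its energy stands 10.7 kcal/mol above the minimum at the product end of the path. The calculation gives a reaction energy of 10.6 kcal/mol in electronic energy between the minima at the two ends of the path at B3LYP-D3(BJ)/def2-SVP in the gas phase.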